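The question: what is the barrier of `C[N:3]=[N+:6]=[N-:1].COC(=O)C[C:7]#[CH:9]>>COC(=O)C[c:7]1[n:3](C)[n:6][n:1][cH:9]1`, and which numbers can stand for it? On the azide, a methyl group sits on N3, N6 is the central nitrogen and N1 is the terminal one. On the alkyne, C7 bears a methylene group that links it to the ester group, and C9 bears a hydrogen. Two bonds must form, N3-C7 and N1-C9, and a ring of five atoms closes.

As drawn, from left to right, this step is a 1,3-dipolar cycloaddition of an azide to an alkyne.

The forecaster reasoned that the methylene group would insulate the ester group from the triple bond. It expected a barrier typical of an unactivated pair. The forecaster thought that the methylene group beside the methyl group on N3 would add to that barrier. For the reaction energy, the forecaster argued that two pi bonds would be traded for two new sigma bonds. It expected the new ring to add stabilization, and it reasoned that bare electronic energy would make the negative reaction energy still more negative.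

For the answer, energies are given in electronic energy at ωB97M-V/def2-TZVP//B3LYP-D3(BJ)/def2-SVP in the gas phase and a barrier is counted from the separated molecules, unless something else is named. The calculation finds for this step a barrier that comes to 17.7 kcal/mol in electronic energy above the separated molecules at ωB97M-V/def2-TZVP//B3LYP-D3(BJ)/def2-SVP in the gas phase. The blind forecast of 26.0 kcal/mol for the barrier in electronic energy above the separated molecules at ωB97M-V/def2-TZVP//B3LYP-D3(BJ)/def2-SVP in the gas phase proved 8.3 kcal/mol too high.

Zero-point energy comes next, and the step shows a barrier that comes to 19.1 kcal/mol in electronic energy with zero-point energy above the separated molecules at ωB97M-V/def2-TZVP//B3LYP-D3(BJ)/def2-SVP in the gas phase. Enthalpy brings a barrier that comes to 18.4 kcal/mol in enthalpy above the separated molecules at ωB97M-V/def2-TZVP//B3LYP-D3(BJ)/def2-SVP in the gas phase. The free energy of activation is the difference in free energy between the saddle point and the separated molecules, the quantity that enters the rate of the step. The harmonic treatment yields a barrier that comes to 31.7 kcal/mol in free energy (harmonic, 1 atm) above the separated molecules at ωB97M-V/def2-TZVP//B3LYP-D3(BJ)/def2-SVP in the gas phase. The other standard state goes with a barrier that comes to 29.8 kcal/mol in free energy (harmonic, 1 M) above the separated molecules at ωB97M-V/def2-TZVP//B3LYP-D3(BJ)/def2-SVP in the gas phase. With low modes after Grimme, the step has a barrier that comes to 32.1 kcal/mol in free energy (low modes after Grimme, 1 atm) above the separated molecules at ωB97M-V/def2-TZVP//B3LYP-D3(BJ)/def2-SVP in the gas phase. That treatment at the other standard state brings a barrier that comes to 30.2 kcal/mol in free energy (low modes after Grimme, 1 M) above the separated molecules at ωB97M-V/def2-TZVP//B3LYP-D3(BJ)/def2-SVP in the gas phase.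

The level of theory is the next thing to vary, on unchanged geometries. One set of structures, the saddle point and the minima on both sides as optimised at B3LYP-D3(BJ)/def2-SVP, gives a barrier in electronic energy above the separated molecules in the gas phase of 11.3 kcal/mol at B3LYP-D3(BJ)/def2-SVP, 20.4 kcal/mol at M06-2X/def2-TZVP, 15.1 kcal/mol at PBE0-D3(BJ)/def2-TZVP, 17.7 kcal/mol at ωB97X-D/6-311+G(d,p) and 17.7 kcal/mol at ωB97M-V/def2-TZVP. Each of these levels can be held against the geometry's own. Set against B3LYP-D3(BJ)/def2-SVP, M06-2X/def2-TZVP//B3LYP-D3(BJ)/def2-SVP raises the barrier, counted from the separated molecules, by 9.1 kcal/mol; both barriers are in electronic energy in the gas phase. Next, set against B3LYP-D3(BJ)/def2-SVP, PBE0-D3(BJ)/def2-TZVP//B3LYP-D3(BJ)/def2-SVP raises the barrier, counted from the separated molecules, by 3.8 kcal/mol; both barriers are in electronic energy in the gas phase. Then, set against B3LYP-D3(BJ)/def2-SVP, ωB97X-D/6-311+G(d,p)//B3LYP-D3(BJ)/def2-SVP raises the barrier, counted from the separated molecules, by 6.4 kcal/mol; both barriers are in electronic energy in the gas phase.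

Continuum solvent comes last, with two solvents and two models for each. The barrier, counted from the separated molecules, rises by 3.7 kcal/mol on the way from the gas phase into a conductor-like polarizable continuum model of acetonitrile, at B3LYP-D3(BJ)/def2-SVP, in electronic energy. With the second model, the barrier, counted from the separated molecules, rises by 2.6 kcal/mol on the way from the gas phase into the SMD (solvation model based on density) continuum model of acetonitrile, at B3LYP-D3(BJ)/def2-SVP, in electronic energy. In the second solvent, the barrier, counted from the separated molecules, rises by 2.1 kcal/mol on the way from the gas phase into a conductor-like polarizable continuum model of toluene, at B3LYP-D3(BJ)/def2-SVP, in electronic energy. Its second model completes the set: the barrier, counted from the separated molecules, moves by 0.7 kcal/mol on the way from the gas phase into the SMD (solvation model based on density) continuum model of toluene, at B3LYP-D3(BJ)/def2-SVP, in electronic energy: the two values count as about the same.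

The step leads to the product `COC(=O)Cc1cnnn1C`. The path has a reaction energy of -71.2 kcal/mol in electronic energy between the minima at the two ends of the path at ωB97M-V/def2-TZVP//B3LYP-D3(BJ)/def2-SVP in the gas phase. The geometry's own level has a reaction energy of -69.7 kcal/mol in electronic energy between the minima at the two ends of the path at B3LYP-D3(BJ)/def2-SVP in the gas phase. The two sides have a reaction energy of -77.4 kcal/mol in electronic energy between the separate, relaxed molecules of the two sides at ωB97M-V/def2-TZVP//B3LYP-D3(BJ)/def2-SVP in the gas phase. The blind forecast of -62.0 kcal/mol for the reaction energy in electronic energy between the separate, relaxed molecules of the two sides at ωB97M-V/def2-TZVP//B3LYP-D3(BJ)/def2-SVP in the gas phase proved 15.4 kcal/mol too high.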